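The forecaster thought of one thing on seeing `FC(F)(F)[C:1]([CH:3]=[CH2:2])=[CH2:9].C/[CH:5]=[CH:7]/C=O>>C[C@@H:5]1[CH2:2][CH:3]=[C:1](C(F)(F)F)[CH2:9][C@H:7]1C=O`: the trifluoromethyl group on C1. As drawn, from left to right, this step is a Diels-Alder reaction. Partner A is `[CH2:2]=[CH:3][C:1](=[CH2:9])C(F)(F)F`, which bears C1, C2, C3 and C9, and partner B is `C/[CH:5]=[CH:7]/C=O`, which bears C5 and C7.

Before following that thought any further, what can be read off the drawing alone? C2 and C9 are the open ends of partner A, and C5 and C7 are joined by the double bond of partner B. The trifluoromethyl group sits on C1, the methyl group on C5 and the formyl group on C7. Two bonds form, C2-C5 and C9-C7, and they close a six-membered ring. In the same step C1-C9 drops to a single bond, C2-C3 drops to a single bond, C5-C7 drops to a single bond and C3-C1 rises to a double bond. The transition state in question is the exo one, with the formyl group s-cis to the C5-C7 double bond, and its reacting atoms form a ring of six atoms.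

Three things have to be known now: how high the climb is, how long the forming bonds are at the top of it, and where on the path that top lies. How high should the climb be? The forecaster reasoned that the trifluoromethyl group would lower the donor ability of partner A. It thought the match with partner B would be weaker as a result, and it expected a barrier above that of a simple butadiene. Which forming bond should be the shorter one? The forecaster reasoned that the methyl group on C5 would hinder approach at that end and push C2-C5 out. It expected C9-C7 to be the shorter of the two. Where should the top of the climb lie? It concluded that both forming bonds would still be long there, and it expected an early transition state.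

Now the calculation, one question at a time. Does the path pass through a single saddle point, or is an intermediate met on the way? The path runs in one stage, and the transition state has a single imaginary frequency of 435i cm-1.

How long are the forming bonds at that point? The optimised structure has a C2-C5 distance of 2.12 Å at the transition state. The forecast of 2.30 Å for C2-C5 was 0.18 Å too long. The other forming bond comes out with a C9-C7 distance of 2.41 Å. The forecast of 2.18 Å for C9-C7 was 0.23 Å too short. Set side by side, C2-C5 at the transition state, 2.12 Å, is shorter than C9-C7, 2.41 Å.

What does it cost to reach that geometry? For the energies, the setting, unless another is named: enthalpy, ωB97M-V/def2-TZVP//B3LYP-D3(BJ)/def2-SVP, the gas phase, with a barrier measured from the separated molecules. Partner A pays an electronic distortion energy of partner A of 17.9 kcal/mol at B3LYP-D3(BJ)/def2-SVP in the gas phase. Partner B pays an electronic distortion energy of partner B of 12.4 kcal/mol at B3LYP-D3(BJ)/def2-SVP in the gas phase. Against these stands an electronic interaction energy of -20.4 kcal/mol between the two distorted partners at the transition state at B3LYP-D3(BJ)/def2-SVP in the gas phase. The 17.9 kcal/mol of electronic energy to distort partner A, the 12.4 kcal/mol of electronic energy to distort partner B and the electronic interaction energy of -20.4 kcal/mol between them add up to the barrier of 9.9 kcal/mol in electronic energy above the separated molecules at B3LYP-D3(BJ)/def2-SVP in the gas phase. The climb itself comes out as an 18.4 kcal/mol barrier at ωB97M-V/def2-TZVP//B3LYP-D3(BJ)/def2-SVP in the gas phase, in enthalpy, above the separated molecules. The blind forecast of 24.5 kcal/mol for the barrier in enthalpy above the separated molecules at ωB97M-V/def2-TZVP//B3LYP-D3(BJ)/def2-SVP in the gas phase was 6.1 kcal/mol too high. And what lies at the end of the path? Past the saddle point comes a reaction energy of -42.2 kcal/mol at ωB97M-V/def2-TZVP//B3LYP-D3(BJ)/def2-SVP in the gas phase, in enthalpy, between the separate, relaxed molecules of the two sides.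

One question remains, and it needs its terms defined: the charges are IAO charges and the bond orders are of Wiberg's kind, in the IAO basis, at B3LYP-D3(BJ)/def2-SVP. Has charge moved between the partners at the saddle point? Partner A has given up 0.05 e of charge at the transition state, and partner B has taken up 0.05 e of charge at the transition state. What has happened to the bonds that were already there? The optimised structure has a bond order of 1.32 for C3-C1 at the transition state and a bond order of 1.47 for C2-C3. Beside them stand a bond order of 1.53 for C1-C9 and a bond order of 1.41 for C5-C7. And the new bonds? The calculation finds a bond order of 0.42 for C2-C5 and a bond order of 0.28 for C9-C7. C2-C5 stands at 42% of its change in bond order, and C9-C7 stands at 28% of its change in bond order. The two forming bonds have made 35% of their change in bond order on average. As for where on the path the saddle point stands, the blind forecast that the transition state would be early holds: this is an early transition state.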